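Which bonds change in `COC(=O)[C:1]([C:6](C(C)(C)C)=[CH2:3])=[N+:4]=[N-:9]>>COC(=O)[C:1]1=[C:6](C(C)(C)C)[CH2:3][N:9]=[N:4]1`, and what correction does the barrier of this step carry?

As drawn, from left to right, this step is a 1,5-electrocyclisation of a vinyldiazo compound to a 3H-pyrazole.

The one bond to be made is C3-N9, and the bonds to be reordered are C3-C6 and C1-N4, which drop to single bonds, and C6-C1, which rises to a double bond. The reactant is an open chain. C1 carries the methyl ester group and the diazo unit, in which N4 is bonded to C1 and bears the formal positive charge, while N9 is the terminal nitrogen with the formal negative charge. C1 is also single-bonded to C6. C6 bears a tert-butyl group and is double-bonded to C3, a terminal methylene carbon with two hydrogens. The reacting atoms C3 and N9 stand at the two ends of the chain C3, C6, C1, N4, N9. The new C3-N9 bond closes a five-membered ring of these atoms, and C3 becomes a ring methylene carbon bonded to N9. The formal charges on N4 and N9 are gone in the product.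

The two barriers are taken from the reactant at its lowest located minimum; one level serves throughout, B3LYP-D3(BJ)/def2-SVP in the gas phase, for geometries and harmonic frequencies too; in this class one molecule passes through the saddle point. The energy that vibrations keep at absolute zero, the zero-point energy, differs between starting point and saddle point: that difference is added to the electronic barrier. For this step the calculation gives 25.8 kcal/mol in electronic energy and 25.1 kcal/mol with zero-point energy: its correction is -0.7 kcal/mol. Four in five of 74 counted steps of the class show a correction from -1.2 kcal/mol to -0.8 kcal/mol, median -1.0 kcal/mol; this step's correction lies over that range. On a further step of the class take 1.0 kcal/mol off the electronic barrier and keep a margin of 0.2 kcal/mol: that held in at least four of five counted steps. Here: 25.8 kcal/mol less 1.0 kcal/mol leaves 24.8 kcal/mol, against 25.1 kcal/mol computed: 0.3 kcal/mol apart, outside the margin.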